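What does "the barrier" mean for the step `c1c([CH:1]=[O:2])ccc(c1)OCc1cc(F)ccc1.C1C[CH:4]=[C:6](CC1)[N:5]1[C@H]([C:8](=O)[OH:3])CCC1>>c1(cc(ccc1)F)COc1ccc(cc1)[C@@H:1]([C@H:4]1CCCC/[C:6]1=[N+:5]1/[C@H]([C:8](=O)[O-:3])CCC1)[OH:2]`? Two bonds have to form, C1-C4 and O2-H3, and one has to break, H3-O3. In the reactants C1 is the aldehyde carbon, doubly bonded to O2, and C4 is the ring alkene carbon joined to C6, which carries N5 of the proline ring. H3 sits on O3 of the carboxylic acid group. In the product the former H3 sits on O2, N5 bears a positive formal charge and O3 a negative one. C6-C4 becomes single, N5-C6 becomes double, and O2-C1 becomes a single bond. The drawing shows an addition of a proline enamine to an aldehyde.

How high does the saddle point stand? How far does that figure move with the kind of energy, and with the place from which it is counted? Where does the step lead?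

Barriers count from the isolated molecules, as gas-phase electronic energy, where nothing else is named. The origin of energies and structures is OrbMol v2, which is a neural network potential. The computation shows a 9.5 kcal/mol barrier, in electronic energy, above the separate molecules. The path began from one initial conformer.

Now the kind of energy, beginning from that bare electronic figure. The treatment of low modes after Grimme gives each vibration an entropy between that of a harmonic oscillator and that of a free rotor, nearer the rotor the softer the vibration, and keeps zero-point energy and enthalpy harmonic. The barrier counted from the isolated molecules grows by 14.7 kcal/mol when free energy (1 atm, 298 K, Grimme's treatment of low modes) is used instead of electronic energy. The same saddle point then carries a 24.2 kcal/mol barrier, in free energy, above the separate molecules.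

From where is the barrier counted? Two partners offer two choices: the separated molecules, or the pair that they form. From the partners' complex the electronic barrier is 11.0 kcal/mol higher than from the separated molecules. The second choice gives a 20.5 kcal/mol barrier, in electronic energy, above the complex of the two partners. In free energy it gives a 20.4 kcal/mol barrier, in free energy, above the complex of both partners.

Where does the step lead? The step has a 10.0 kcal/mol reaction energy, in electronic energy, from one end of the path to the other (a count that starts at the reactant complex). The potential approximates ωB97M-V/def2-TZVPD. A fit to DFT on similar steps lowered the energy of the saddle point by three tenths of a kcal/mol. The electronic energies hold no zero-point energy, while a hydrogen moves in this step.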